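`O=[c:5]1[o:4][c:7](-c2cccc(-c3ccco3)c2)[n:2][s:9]1`

We have a five-membered ring on the board, so let us walk round it. C5 carries the exocyclic carbonyl oxygen and has O4 and S9 as its ring neighbours. C7 sits between O4 and N2 and bears the aryl group, a phenyl ring with a furan ring at its meta position. N2 is bonded to S9, which brings us back to C5.

Here is the step as drawn: `O=[c:5]1[o:4][c:7](-c2cccc(-c3ccco3)c2)[n:2][s:9]1>>O=[C:5]=[O:4].c1cc(-c2ccco2)cc([C:7]#[N+:2][S-:9])c1`.

The step drawn here, read from left to right, is a loss of carbon dioxide from a 1,3,4-oxathiazol-2-one to a nitrile sulfide.

Reading across the arrow, we see two ring bonds break, C7-O4 and S9-C5. C5-O4 rises to a double bond in carbon dioxide. In the other fragment, C7-N2 is drawn as a triple bond, with a formal positive charge on N2 and a formal negative charge on S9.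

So what do we want to ask of this step? How high is the saddle point between these two ends? From which point do we count it? How does the number respond when we keep the geometries and change the level? And where does the path end in energy?

Before any number goes on the board, barriers are counted from the reactant at its lowest located minimum; unless something else is named they are given in electronic energy, in the gas phase, at ωB97M-V/def2-TZVP//B3LYP-D3(BJ)/def2-SVP. The calculation finds a 41.1 kcal/mol barrier in electronic energy above the reactant at its lowest located minimum at ωB97M-V/def2-TZVP//B3LYP-D3(BJ)/def2-SVP in the gas phase.

A single molecule comes apart here, with no two partners to bring together. Its path starts from a minimum of its own, and for that starting point we write down a 41.1 kcal/mol barrier in electronic energy above the minimum at the reactant end of the path at ωB97M-V/def2-TZVP//B3LYP-D3(BJ)/def2-SVP in the gas phase.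

Now the level of theory, with the structures held fixed. On the geometries optimised at B3LYP-D3(BJ)/def2-SVP, the saddle point's and those of the minima on both sides, the barrier in electronic energy above the reactant at its lowest located minimum in the gas phase comes to 33.6 kcal/mol at B3LYP-D3(BJ)/def2-SVP, 32.9 kcal/mol at B3LYP-D3(BJ)/def2-TZVP, 37.8 kcal/mol at M06-2X/6-311+G(d,p), 40.1 kcal/mol at M06-2X/def2-TZVP and 41.1 kcal/mol at ωB97M-V/def2-TZVP.

We can take these entries one at a time. Staying with the same functional, set against B3LYP-D3(BJ)/def2-SVP, B3LYP-D3(BJ)/def2-TZVP//B3LYP-D3(BJ)/def2-SVP moves the barrier, counted from the reactant at its lowest located minimum, by 0.7 kcal/mol, which counts as about the same, both in electronic energy in the gas phase. Turning to the other functional, set against B3LYP-D3(BJ)/def2-SVP, M06-2X/6-311+G(d,p)//B3LYP-D3(BJ)/def2-SVP raises the barrier, counted from the reactant at its lowest located minimum, by 4.2 kcal/mol, both in electronic energy in the gas phase. For that functional with its other basis, set against B3LYP-D3(BJ)/def2-SVP, M06-2X/def2-TZVP//B3LYP-D3(BJ)/def2-SVP raises the barrier, counted from the reactant at its lowest located minimum, by 6.5 kcal/mol, both in electronic energy in the gas phase.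

Last, we look at where the step leads, with carbon dioxide and the nitrile sulfide on the right of the arrow. The step has a reaction energy of 8.4 kcal/mol in electronic energy between the minima at the two ends of the path at B3LYP-D3(BJ)/def2-SVP in the gas phase. The calculation shows a reaction energy of 17.2 kcal/mol in electronic energy between the minima at the two ends of the path at ωB97M-V/def2-TZVP//B3LYP-D3(BJ)/def2-SVP in the gas phase.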